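What the forecaster could see: the two structures, the bonds that change, the level, the medium and the question asked. What it could not see: any number of the calculation. So these notes start where it started, from the drawing.

The step as drawn: `Cc1ccc([C@H:2]([CH:7]=[CH2:4])[O:5][C:3](C)=[NH:6])cc1>>Cc1ccc(/[CH:2]=[CH:7]\[CH2:4][NH:6][C:3](C)=[O:5])cc1`.

As drawn, from left to right, this step is a [3,3]-sigmatropic rearrangement of an allylic imidate to an amide (the Overman type).

Reading the labels off the drawing: C2 carries a ring with a para methyl group, an alkene arm made of C7 and C4, and O5. O5 is joined to C3, and C3 carries a methyl group and a double bond to N6. On the product side N6 sits on C4, O5 is the carbonyl oxygen on C3, and the alkene now lies between C2 and C7. Bookkeeping for the drawn bonds: N6-C4 forms and O5-C2 breaks. C3-O5 rises to a double bond and N6-C3 drops to a single bond. C2-C7 rises to a double bond and C7-C4 drops to a single bond.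

Now the forecast. The forecaster reasoned that the amide would be far more stable than the imidate. It expected a strongly exothermic step with a central transition state. The forecaster reasoned that the para-methyl aryl ring on C2 would stabilise positive charge developing there. It expected cleavage of O5-C2 to run slightly ahead of formation of N6-C4, which would leave O5-C2 a little the longer partial bond. For the barrier, the forecaster assumed that thermal shifts of this kind would be slow without catalysis. It reasoned that an aryl group pseudo-axial in the chair would add a small penalty, while it thought the benzylic weakening would subtract a little. The forecaster concluded with one figure for the barrier and one length for each partial bond.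

Now the calculation. Unless something else is named, an energy here is an electronic energy at B3LYP-D3(BJ)/def2-TZVP on geometries from B3LYP-D3(BJ)/def2-SVP in the gas phase and a barrier is counted from the reactant at its lowest located minimum.

How high is the step? The computed path has a barrier of 31.7 kcal/mol at B3LYP-D3(BJ)/def2-TZVP//B3LYP-D3(BJ)/def2-SVP in the gas phase, in electronic energy, above the reactant at its lowest located minimum.

The blind forecast of 27.0 kcal/mol for the barrier in electronic energy above the reactant at its lowest located minimum at B3LYP-D3(BJ)/def2-TZVP//B3LYP-D3(BJ)/def2-SVP in the gas phase came out 4.7 kcal/mol too low.

For the whole step, from one end to the other, the calculation has a -21.3 kcal/mol reaction energy at B3LYP-D3(BJ)/def2-TZVP//B3LYP-D3(BJ)/def2-SVP in the gas phase, in electronic energy, between the reactant and the product, each at its lowest located minimum.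

Next, the geometry of the saddle point. The reacting atoms form a ring of six atoms there, a chair, laid out roughly as in the chair form of cyclohexane. What about the two partial bonds in that ring? On the forming bond, the path ends at an N6-C4 distance of 1.44 Å at the product end of the path, and the saddle point has an N6-C4 distance of 2.23 Å at the transition state.

The forecast of 2.05 Å for N6-C4 came out 0.18 Å too short.

On the breaking bond, the path starts from an O5-C2 distance of 1.44 Å at the reactant end of the path, and the saddle point has an O5-C2 distance of 1.97 Å at the transition state.

The forecast of 2.15 Å for O5-C2 came out 0.18 Å too long.

Lengths alone leave open how far each bond has come, so bond orders next. By bond order is meant the Wiberg bond order in the IAO basis, by charge the IAO charge, at B3LYP-D3(BJ)/def2-SVP.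

The optimised saddle point has N6-C4 with a bond order of 0.28 at the transition state and O5-C2 with a bond order of 0.38. On the carbonyl side of the ring it has C3-O5 with a bond order of 1.33 and N6-C3 with a bond order of 1.56. On the alkene side it has C2-C7 with a bond order of 1.33 and C7-C4 with a bond order of 1.57.

Charges on the two atoms at the ends of the ring are worth noting too. O5 carries a charge of -0.37 e on O5 at the reactant end of the path, then a charge of -0.47 e on O5 at the transition state. C4 carries a charge of -0.28 e on C4 at the reactant end of the path, then a charge of -0.16 e on C4 at the transition state.

Back to the progress of the two bonds that are drawn as forming and breaking. N6-C4 stands at 28% of its change in bond order, and O5-C2 stands at 58% of its change in bond order. At the transition state, N6-C4 is less advanced than O5-C2. Along the path the bonds change in one stage. The two forming and breaking bonds have made 43% of their change in bond order on average at the transition state.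

The blind forecast that the transition state would be central holds: the saddle point is central. This step's barrier is better taken from ωB97M-V/def2-TZVP, which on the same geometries gives 38.7 kcal/mol.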